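`C(c1cccc([c:8]1[O-:6])[N+]([O-])=O)Nc1cc(ccc1)C#C.[Br:1][CH2:3]C=C`

I have to make O6-C3 and break C3-Br1 in `C(c1cccc([c:8]1[O-:6])[N+]([O-])=O)Nc1cc(ccc1)C#C.[Br:1][CH2:3]C=C>>c1c(NCc2[c:8]([O:6][CH2:3]C=C)c(ccc2)[N+]([O-])=O)cccc1C#C.[Br-:1]`. O6 carries the formal negative charge and is bonded to C8 of the ring. C3 is a methylene carbon, bonded to Br1 and to the vinyl group. On the product side Br1 stands alone as bromide, and the negative charge sits there. The change drawn is a halide displacement at carbon by an aryloxide. I commit to that reading and ask what is open. How high is the saddle point? And which number do I call its barrier, when one saddle point carries several?

I settle the convention now. For now, barriers count from the separate molecules, in gas-phase electronic energy, except where stated. Energies and coordinates stem from a neural network potential named OrbMol v2. The computation gives a 6.9 kcal/mol barrier, in electronic energy, above the separated molecules. That is my bare number, and I write it down. The path started from one initial conformer.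

What does the barrier become in free energy? I need one definition here. Treating low modes after Grimme places each vibration's entropy between that of a harmonic oscillator and that of a free rotor, the softer the vibration the closer to the rotor, while zero-point energy and enthalpy stay harmonic. On the scale of free energy (Grimme's treatment of low modes, 298 K, 1 atm), the barrier counted from the separate molecules lies 13.7 kcal/mol higher than in electronic energy. I now hold a 20.6 kcal/mol barrier, in free energy, above the isolated molecules.

Now the zero. Two partners give me two places to count from: apart, or joined in one minimum. I have used the isolated molecules so far. I switch to the other. For the same saddle point I now write an 18.3 kcal/mol barrier, in electronic energy, above the complex of both partners. The electronic barrier is 11.4 kcal/mol higher from the complex of both partners than from the separate molecules. Free energy needs the same switch. There I write a 19.1 kcal/mol barrier, in free energy, above the complex of both partners. The potential was trained to match ωB97M-V with def2-TZVPD.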